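`CC(=O)O[C:5]1=[CH:3][CH:8]=[CH:2][C:1](C)(C)[S:7]1`

Two methyl groups sit on C1, the saturated ring carbon bonded to S7, and an acetoxy group sits on C5, the other ring carbon bonded to S7: `CC(=O)O[C:5]1=[CH:3][CH:8]=[CH:2][C:1](C)(C)[S:7]1>>CC(=O)O[C:5](/[CH:3]=[CH:8]\[CH:2]=[C:1](C)C)=[S:7]`. The step drawn here, read from left to right, is a six-electron ring opening of a 2H-thiopyran, in which the bond from sulfur to the saturated ring carbon breaks, to an open-chain thiocarbonyl compound with a cis middle double bond. The reactant is a ring of six atoms, which read round from sulfur as S7, C1, C2, C8, C3 and C5. Sulfur is the one heteroatom of this ring and carries two single bonds. C1 has four neighbours: S7, C2 and the two methyl carbons. It bears no hydrogen. C5 has three neighbours: S7, C3 and the single-bonded oxygen of the acetoxy group. Each of C2, C8 and C3 bears one hydrogen. One bond breaks in the step, S7-C1, and no new sigma bond forms. Along the remaining chain of atoms, S7-C5 rises to a double bond, C3-C5 drops to a single bond, C8-C3 rises to a double bond, C2-C8 drops to a single bond, and C1-C2 rises to a double bond. The product has no ring. S7 is now a terminal sulfur bonded to C5 alone, and C1 is now the end carbon of the chain, bearing its two methyl groups and a double bond to C2. One level throughout, B3LYP-D3(BJ)/def2-SVP, geometries and harmonic frequencies included; 298.15 K, an ideal gas at 1 atm; in this class one molecule passes through the saddle point; each barrier is taken from the reactant at its lowest located minimum. A Gibbs free energy of activation adds to the electronic barrier the changes in zero-point energy, thermal enthalpy and, times minus the temperature, entropy. This step's barrier goes from 22.2 kcal/mol in electronic energy to 20.0 kcal/mol in free energy: by -2.2 kcal/mol. The entropy term alone comes to -0.8 kcal/mol: a single molecule keeps its translation and nearly all its rotation on the way to the saddle point. 53 steps counted for the class: a median correction of -1.6 kcal/mol, four in five between -2.2 kcal/mol and -1.4 kcal/mol; this step's correction lies at the lower end of that range. With 1.6 kcal/mol taken off, the electronic barrier met the barrier in free energy within 0.6 kcal/mol in at least four of five counted steps; the same serves for a further step of the class. Tried on this step: 22.2 kcal/mol with 1.6 kcal/mol taken off comes to 20.6 kcal/mol; the calculation gives 20.0 kcal/mol: 0.6 kcal/mol off, inside the margin.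

How often such an estimate holds was counted on some computed cases of the class; for further cases it may hold less often.

On the same geometries the more reliable ωB97M-V/def2-TZVP gives this step an electronic barrier of 30.2 kcal/mol.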